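The structures of `COC[C:9]#[N+:6][S-:4].C[C:2](c1c(F)c(F)c(F)c(F)c1F)=[O:5]>>COC[C:9]1=[N:6][S:4][O:5][C@:2]1(C)c1c(F)c(F)c(F)c(F)c1F` place a methoxymethyl group on C9 of the nitrile sulfide, and a methyl group and a pentafluorophenyl ring on C2 of the ketone. As drawn, from left to right, this step is a 1,3-dipolar cycloaddition of a nitrile sulfide to a carbonyl group. This way round is one of two ways in which these two partners could add; calculation alone does not settle which way such partners take in an experiment. In `COC[C:9]#[N+:6][S-:4]`, the methylene carbon of the methoxymethyl group is the one attached to C9, and the ether oxygen is attached to that methylene carbon. C9 is triply bonded to N6, N6 carries the formal positive charge, and S4, at the end of the three-atom chain, carries the formal negative charge. In `C[C:2](c1c(F)c(F)c(F)c(F)c1F)=[O:5]`, C2 is doubly bonded to O5 and bears no hydrogen; the aryl ring attached to C2 has fluorine on all five of its remaining ring carbons, including both positions next to the point of attachment. The two ends of the chain, C9 and S4, meet the two atoms of the carbonyl group, C2 and O5. Two bonds form: C9-C2 joins carbon to carbon, and S4-O5 joins the sulfur end of the chain to the carbonyl oxygen. The triple bond C9-N6 drops to a double bond, and C2-O5 drops to a single bond. The product, `COC[C:9]1=[N:6][S:4][O:5][C@:2]1(C)c1c(F)c(F)c(F)c(F)c1F`, is new in its five-membered ring of C9, N6, S4, O5 and C2, which carries no formal charge. C9 now bears the methoxymethyl group beside its ring bonds, and C2 is a stereocentre, drawn as one configuration, with the methyl group and the pentafluorophenyl ring as its two substituents outside the ring. B3LYP-D3(BJ)/def2-SVP for energies, geometries and harmonic frequencies alike, ideal gases at 298.15 K and 1 atm each; in this class two molecules meet at the saddle point, and barriers count from the separated molecules. A free energy of activation holds more than the electronic barrier: the changes in zero-point energy and thermal enthalpy, and the entropy change times minus the temperature. This step's correction, +15.8 kcal/mol, is the barrier in free energy, 27.3 kcal/mol, less the electronic barrier, 11.5 kcal/mol. At the saddle point the two partners travel and tumble as one body; the free motion that is lost shows in the entropy term, +15.4 kcal/mol by itself. 52 steps of the class are counted: their median correction is +13.8 kcal/mol, and four of five run from +12.3 kcal/mol to +15.1 kcal/mol; this step's correction lies over that range. Add 13.8 kcal/mol to a further step's electronic barrier to estimate its barrier in free energy; of the class's counted steps at least four in five lay within the margin, 1.5 kcal/mol. On this step the rule predicts 25.3 kcal/mol, the calculation finds 27.3 kcal/mol, 2.0 kcal/mol away, outside the margin.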